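`N#Cc1ccc([C:7]([C:3]2=[C:6]([CH3:5])CCC2)=[O:1])cc1>>N#Cc1ccc(/[C:7](=[C:3]2\CCC[C:6]2=[CH2:5])[OH:1])cc1`

`Fc1c(F)c(F)c([C:7]([C:3]2=[C:6]([CH3:5])CCC2)=[O:1])c(F)c1F>>Fc1c(F)c(F)c(/[C:7](=[C:3]2\CCC[C:6]2=[CH2:5])[OH:1])c(F)c1F`

Read from left to right, both reactions drawn here are of one class: each is a [1,5] sigmatropic shift of hydrogen from a methyl group, cis to the carbonyl group, to the oxygen of an enone or enal, giving a dienol.

The single change between the two structures is the aryl group on C7: the 4-cyanophenyl member carries a benzene ring with a cyano group para to C7, and the pentafluorophenyl member carries a benzene ring with fluorine on all five remaining ring positions. The rest of the drawing is common to both reactants. Each is an aryl ketone whose carbonyl carbon C7, double-bonded to O1, is joined to C3 of a cyclopentene ring. The ring double bond runs from C3 to C6, and C6 bears the methyl carbon C5. In both reactions hydrogen H5 passes from C5 to O1: the H5-C5 bond breaks and the H5-O1 bond forms. The atoms between C5 and O1 are C6, C3 and C7, and the bonds along this chain change as well: C5-C6 rises to a double bond, C6-C3 drops to a single bond, C3-C7 rises to a double bond, and C7-O1 drops to a single bond. The aryl group is attached directly to C7, one of the atoms of this chain, and its own bond to C7 is drawn single on both sides. The cyano group and the fluorine atoms stand further off, on the benzene ring. Each product is a dienol with a cyclopentane ring, C5 as a methylene end on C6, and a hydroxyl group on C7 beside the aryl group.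

Both members' barriers are counted from the reactant at its lowest located minimum; two barriers that lie 1.0 kcal/mol or less apart count as too close to call; the geometries come from B3LYP-D3(BJ)/def2-SVP for both levels; every barrier below is an electronic energy in the gas phase.

At B3LYP-D3(BJ)/def2-SVP, the 4-cyanophenyl member has a barrier of 26.8 kcal/mol and the pentafluorophenyl member one of 28.1 kcal/mol; the 4-cyanophenyl member's is the lower by 1.3 kcal/mol.

The 4-cyanophenyl member comes to a barrier of 30.6 kcal/mol at ωB97M-V/def2-TZVP, the pentafluorophenyl member to one of 31.1 kcal/mol, a gap of 0.5 kcal/mol: too close to call.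

From B3LYP-D3(BJ)/def2-SVP to ωB97M-V/def2-TZVP the 4-cyanophenyl member's barrier moves by +3.8 kcal/mol and the pentafluorophenyl member's by +3.0 kcal/mol; with its sign, as the pentafluorophenyl member's barrier less the 4-cyanophenyl member's, the gap reads +1.3 kcal/mol and then +0.5 kcal/mol: a move of 0.8 kcal/mol.

Across 93 counted pairs of 86 reactions in this class, the sizes of the moves have these medians: 2.8 kcal/mol for a barrier, 0.3 kcal/mol for a gap; for eight of ten gaps the move is 0.7 kcal/mol or less; among the 36 pairs with a called gap at B3LYP-D3(BJ)/def2-SVP the order is the same at ωB97M-V/def2-TZVP for 29, the other way round for none and too close to call for 7; the count takes in this pair too.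

Turning to a further pair of the class, the gap at ωB97M-V/def2-TZVP is estimated as the gap at B3LYP-D3(BJ)/def2-SVP, plus or minus 0.7 kcal/mol in eight cases of ten; against a gap's 0.3 kcal/mol, a barrier's own median move is 2.8 kcal/mol: twice as much or more; these numbers leave aside how near either level comes to the truth.

This pair's gap moves by 0.8 kcal/mol, beyond the allowance of 0.7 kcal/mol; and the order that is called at B3LYP-D3(BJ)/def2-SVP cannot be called at ωB97M-V/def2-TZVP.

How often such an estimate holds was counted on some computed cases of the class; for further cases it may hold less often.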